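The structures as drawn are `CS/[CH:8]=[CH:6]/[C:3](C)=[CH2:7].O=[N+]([O-])[C:4]#[C:5]C(F)(F)F>>CS[C@H:8]1[CH:6]=[C:3](C)[CH2:7][C:5](C(F)(F)F)=[C:4]1[N+](=O)[O-]`. A methylthio group sits on C8, at one end of the chain C8, C6, C3, C7, and a methyl group sits on C3, next to the methylene end C7. On the alkyne, a nitro group sits on C4 and a trifluoromethyl group on C5. The new bonds C7-C5 and C8-C4 form, and the product holds a ring of six carbon atoms. C3-C6 rises to a double bond, while C7-C3 and C6-C8 drop to single bonds and C4-C5 drops from a triple to a double bond.

The step drawn here, read from left to right, is a Diels-Alder reaction with an alkyne as the dienophile.

The forecaster reasoned that the methylthio and methyl groups made the diene rich in electrons and that the nitro and trifluoromethyl groups made the alkyne poor in them. The forecaster expected a small frontier-orbital gap between the two partners and therefore a low barrier. It reasoned that the weak second pi bond of the alkyne would go in the exchange of two pi bonds for two sigma bonds. The forecaster expected conjugation of the nitro group with the new ring double bond and a markedly downhill reaction.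

For the discussion of the saddle point, unless the sentence names something else, read every energy as electronic energy at ωB97M-V/def2-TZVP on geometries from B3LYP-D3(BJ)/def2-SVP in the gas phase and every barrier as measured from the separated molecules. Bare electronic energy comes first, and the calculation gives a barrier that comes to 2.6 kcal/mol above the separated molecules, in electronic energy at ωB97M-V/def2-TZVP//B3LYP-D3(BJ)/def2-SVP in the gas phase. On that height, the blind forecast of 9.0 kcal/mol for the barrier in electronic energy above the separated molecules at ωB97M-V/def2-TZVP//B3LYP-D3(BJ)/def2-SVP in the gas phase lies 6.4 kcal/mol over the calculated value.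

Zero-point energy enters next, giving a barrier that comes to 3.7 kcal/mol above the separated molecules, in electronic energy with zero-point energy at ωB97M-V/def2-TZVP//B3LYP-D3(BJ)/def2-SVP in the gas phase. The enthalpy counterpart is a barrier that comes to 3.3 kcal/mol above the separated molecules, in enthalpy at ωB97M-V/def2-TZVP//B3LYP-D3(BJ)/def2-SVP in the gas phase. Turning to free energy, the harmonic treatment yields a barrier that comes to 18.6 kcal/mol above the separated molecules, in free energy (harmonic, 1 atm) at ωB97M-V/def2-TZVP//B3LYP-D3(BJ)/def2-SVP in the gas phase. The treatment of low modes after Grimme places each vibration's entropy between that of a harmonic oscillator and that of a free rotor, closer to the rotor the softer the vibration, while zero-point energy and enthalpy stay harmonic. That treatment yields a barrier that comes to 18.7 kcal/mol above the separated molecules, in free energy (low modes after Grimme, 1 atm) at ωB97M-V/def2-TZVP//B3LYP-D3(BJ)/def2-SVP in the gas phase. A change of standard state gives a barrier that comes to 16.7 kcal/mol above the separated molecules, in free energy (harmonic, 1 M) at ωB97M-V/def2-TZVP//B3LYP-D3(BJ)/def2-SVP in the gas phase. With the low modes treated after Grimme, the same standard state gives a barrier that comes to 16.8 kcal/mol above the separated molecules, in free energy (low modes after Grimme, 1 M) at ωB97M-V/def2-TZVP//B3LYP-D3(BJ)/def2-SVP in the gas phase.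

Now the starting point of the count. The two partners also form a complex, and the count can begin there. The step then has a barrier that comes to 8.7 kcal/mol above the complex of the two partners, in electronic energy at ωB97M-V/def2-TZVP//B3LYP-D3(BJ)/def2-SVP in the gas phase. The harmonic free-energy counterpart is a barrier that comes to 11.7 kcal/mol above the complex of the two partners, in free energy (harmonic, 1 M) at ωB97M-V/def2-TZVP//B3LYP-D3(BJ)/def2-SVP in the gas phase. With low modes after Grimme, the step has a barrier that comes to 10.5 kcal/mol above the complex of the two partners, in free energy (low modes after Grimme, 1 M) at ωB97M-V/def2-TZVP//B3LYP-D3(BJ)/def2-SVP in the gas phase.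

The two starting points can also be compared directly. Counted from the complex of the two partners the barrier in electronic energy at B3LYP-D3(BJ)/def2-SVP in the gas phase is 9.9 kcal/mol higher than counted from the separated molecules. One caution: in a basis of this size each partner borrows the other's basis functions once the two are close, which lowers the complex and the transition state by a few kcal/mol against the separated molecules (basis-set superposition).

Now the end of the path. The step has a -79.0 kcal/mol reaction energy between the minima at the two ends of the path, in electronic energy at B3LYP-D3(BJ)/def2-SVP in the gas phase. The path shows a -81.5 kcal/mol reaction energy between the minima at the two ends of the path, in electronic energy at ωB97M-V/def2-TZVP//B3LYP-D3(BJ)/def2-SVP in the gas phase. The two sides show a -87.5 kcal/mol reaction energy between the separate, relaxed molecules of the two sides, in electronic energy at ωB97M-V/def2-TZVP//B3LYP-D3(BJ)/def2-SVP in the gas phase. The blind forecast of -52.0 kcal/mol for the reaction energy in electronic energy between the separate, relaxed molecules of the two sides at ωB97M-V/def2-TZVP//B3LYP-D3(BJ)/def2-SVP in the gas phase lies 35.5 kcal/mol over the calculated value.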